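What happens along the path when this sulfide meets this chloride, and how high is the barrier?

Begin with the two bonds that have to change in `COC(=O)CC[S:8]C.C=CC[CH2:6][Cl:3]>>C=CC[CH2:6][S@@+:8](C)CCC(=O)OC.[Cl-:3]`: S8-C6 forms and C6-Cl3 breaks. Read the left side atom by atom. In `COC(=O)CC[S:8]C` the sulfur S8 carries a methyl group and a chain of two methylene carbons that ends in the methyl ester group. In `C=CC[CH2:6][Cl:3]` the carbon C6 is a methylene end of a four-carbon chain; it bears Cl3, and the other end of that chain is a carbon-carbon double bond.

Now the right side. In `C=CC[CH2:6][S@@+:8](C)CCC(=O)OC` the sulfur S8 has three carbon neighbours, the methyl group, C6 and the chain with the ester group, and it carries a formal positive charge. The atom Cl3 stands alone as `[Cl-]`, with a formal negative charge. Both left-hand species are neutral, so the two charges on the right balance. The double bond and the ester group stand unchanged on both sides as drawn.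

The step drawn here, read from left to right, is a bimolecular alkylation of a sulfide by an alkyl halide to a sulfonium salt.

A word on the numbers that are coming. Energies are given in electronic energy at B3LYP-D3(BJ)/ma-def2-SVP (with p functions on hydrogen) in a conductor-like polarizable continuum model of acetonitrile, unless something else is named, and a barrier is counted from the complex of the two partners; the geometries were optimised in that medium too. The bond orders are of Wiberg's kind, in the IAO basis and the charges are IAO charges. The path has a single stage.

Now follow the path from the reactant end, and look at S8, C6 and Cl3 in the calculation: 3% into the stretch of the path in which the bonds change, the electronic energy at B3LYP-D3(BJ)/ma-def2-SVP (with p functions on hydrogen) in a conductor-like polarizable continuum model of acetonitrile stands at 7.6 kcal/mol above the complex of the two partners; S8-C6 is 2.97 Å long (bond order 0.04), C6-Cl3 is 1.96 Å long (0.87).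

Where does the transition state lie? The transition state comes at 47% of the stretch of the path in which the bonds change. How far have the bond changes come there? Judged by how far the bond changes have come at the transition state, 48% on average (under 40% early, over 60% late), the transition state is central; the per cent of the stretch says where it lies on the way, which is another measure. How high does it stand above the complex? The calculation finds a 17.9 kcal/mol barrier in electronic energy above the complex of the two partners at B3LYP-D3(BJ)/ma-def2-SVP (with p functions on hydrogen) in a conductor-like polarizable continuum model of acetonitrile. Beside that barrier stands a 26.1 kcal/mol barrier in electronic energy above the complex of the two partners at ωB97M-V/def2-TZVP//B3LYP-D3(BJ)/ma-def2-SVP (with p functions on hydrogen) in a conductor-like polarizable continuum model of acetonitrile.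

Now look again at S8-C6 and C6-Cl3 in the calculation: 73% into the stretch of the path in which the bonds change, the electronic energy at B3LYP-D3(BJ)/ma-def2-SVP (with p functions on hydrogen) in a conductor-like polarizable continuum model of acetonitrile stands at 13.2 kcal/mol above the complex of the two partners; S8-C6 is 2.26 Å long (bond order 0.66), C6-Cl3 is 2.70 Å long (0.15). The point at 73% of that stretch is not the path's end: its energy stands 19.8 kcal/mol above the minimum at the product end of the path. The calculation gives the step a reaction energy of -6.6 kcal/mol in electronic energy between the minima at the two ends of the path at B3LYP-D3(BJ)/ma-def2-SVP (with p functions on hydrogen) in a conductor-like polarizable continuum model of acetonitrile.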